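Let us put the step on the board and read it slowly: `CCOC([C@H:1]1[C@@H](NC(=O)N[C@@:7]1([O:9][C:8](C)=[O:6])C(F)(F)F)c1ccccc1)=O>>C(F)(F)(F)[C:7]1=[C:1](C(OCC)=O)[C@H](c2ccccc2)NC(=O)N1.[C:8](C)(=[O:9])[OH:6]`.

The forecaster pictured the carbonyl oxygen O6 reaching back to take H1 from C1. As drawn, the step is a loss of acetic acid from an acetate.

We read the drawing before anything else. In the reactant C1 bears H1 and the ester group, and C7 bears the trifluoromethyl group, a ring nitrogen and the acetate oxygen O9. Three drawn bonds concern us: C7-O9 breaks, C1-H1 breaks and O6-H1 forms. In the products C1-C7 rises to a double bond, C8-O6 becomes a single bond and O9-C8 becomes a double bond.

How high should the barrier be? In the gas phase the forecaster expected a tight, polar transition state with the character of an ion pair. The forecaster reasoned that the ring nitrogen should donate its lone pair into a developing cationic centre at C7, although the urea carbonyl should dampen that donation. The trifluoromethyl group was thought to oppose positive charge at C7 and to cancel much of the usual tertiary advantage. The forecaster argued that H1 should be acidic, being alpha to the ester group. The new double bond should be conjugated with the ester and pushed by nitrogen, giving a stable alkene of the push-pull kind. The forecaster concluded that the acidic hydrogen should offset the trifluoromethyl group and that the barrier should lie somewhat below the upper range for a plain tertiary acetate.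

What about H1 at the top? The forecaster reasoned that H1 should sit near the midpoint of its transfer between carbon and a fairly basic carbonyl oxygen.

Now we turn to the calculation. A neural network potential named OrbMol v2 provided both energies and geometries. The potential imitates ωB97M-V/def2-TZVPD. Every electronic energy carries a correction from a small network trained on like steps at the potential's target DFT level. The scale is gas-phase electronic energy, from the minimum on the reactant side.

The step comes out with an activation barrier of 32.5 kcal/mol. The blind forecast of 36.0 kcal/mol for the barrier turned out 3.5 kcal/mol too high. For the step as a whole we read a reaction energy of -2.4 kcal/mol between the minima at either end, with the products still together as one complex. The barrier belongs to one starting conformer.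

What do we see at the carbon that loses the acetate? The reactant has C7-O9 of length 1.45 Å at the path's reactant end, and the transition state has a C7-O9 separation of 2.05 Å in the transition state. Bond orders are Wiberg values, by GFN2-xTB. On the saddle point we write down a bond order of 0.27 for C7-O9 in the transition state, beside a bond order of 1.20 for C1-C7. The acetate unit carries a bond order of 1.42 for C8-O6 and a bond order of 1.47 for O9-C8.

Now we come to H1 itself, with its two partners. The saddle point carries a bond order of 0.45 for C1-H1 and a bond order of 0.37 for O6-H1.

We take the carbon side of H1 next. The reactant has a C1-H1 distance of 1.09 Å in the path's first minimum. In the optimised transition state we find C1-H1 at 1.33 Å at the saddle point. The forecast of 1.32 Å for C1-H1 was 0.01 Å too short.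

That leaves the oxygen side. Acetic acid in the products has an O6-H1 separation of 0.97 Å at the product end of the path. The transition state has O6-H1 measuring 1.30 Å. The guess of 1.30 Å for O6-H1 proved right to the printed digit. Electronic energies contain no zero-point energy, while a hydrogen moves in this step. A hydrogen bond that is not drawn joins the former H1 to an ester oxygen at the end.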